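Let us put the two ethers on the board: `COc1ccc(/[CH:6]=[CH:5]/[O:3][CH2:9][C:4]#[CH:8])cc1` and `FC(F)(F)/[CH:6]=[CH:5]/[O:3][CH2:9][C:4]#[CH:8]`. In both, O3 carries the methylene carbon C9, and C9 is joined to the alkyne carbons C4 and C8, with C8 at the terminal end. On its other side O3 is bonded to C5, and C5 is double-bonded to C6. C6 holds the one group we vary: a 4-methoxyphenyl group in one member, a trifluoromethyl group in the other. Now we draw the arrows: C6-C8 forms, O3-C9 breaks, and the reacting atoms make a ring of six atoms. On the product side, C5 and O3 make an aldehyde, and C8, C4 and C9 make an allene. The group we vary sits directly on an atom that gains a bond.

What might such a group do? The forecaster reasoned that the carbon-oxygen bond would break ahead of the new bond forming, and that C6 would carry part of a negative charge. A group on C6 that accepts negative charge should lower the barrier. The trifluoromethyl group was thought to do that by its inductive pull. The forecaster argued that the 4-methoxyphenyl group would stabilise the reactant by conjugation, and that this conjugation would be partly lost on the way to the transition state. The forecaster concluded that the trifluoromethyl member would have the lower barrier, and that it could put a size on the gap.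

Barriers are counted from the reactant at its lowest located minimum; unless something else is named they are given in electronic energy, in the gas phase, at ωB97M-V/def2-TZVP//B3LYP-D3(BJ)/def2-SVP. The blind forecast that the trifluoromethyl member would have the lower barrier does not hold: the barrier in electronic energy above the reactant at its lowest located minimum at ωB97M-V/def2-TZVP//B3LYP-D3(BJ)/def2-SVP in the gas phase for the trifluoromethyl member, 33.0 kcal/mol, is higher than that for the 4-methoxyphenyl member, 30.7 kcal/mol. As to the size of the gap, the blind forecast of 2.0 kcal/mol for the gap by which the trifluoromethyl member would lie below the other, both barriers taken in electronic energy above the reactant at its lowest located minimum at ωB97M-V/def2-TZVP//B3LYP-D3(BJ)/def2-SVP in the gas phase, came out 4.3 kcal/mol too large. Member against member, the barrier in electronic energy above the reactant at its lowest located minimum at ωB97M-V/def2-TZVP//B3LYP-D3(BJ)/def2-SVP in the gas phase of the trifluoromethyl member lies 2.3 kcal/mol above that of the 4-methoxyphenyl member. A further pair of barriers belongs on the board: the barrier in electronic energy above the reactant at its lowest located minimum at B3LYP-D3(BJ)/def2-SVP in the gas phase for the 4-methoxyphenyl member, 26.2 kcal/mol, is lower than that for the trifluoromethyl member, 28.1 kcal/mol.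

Now we look at the two transition states. The group stands on C6. The bond we ask about next is C6-C8. C6-C8 at the transition state of the trifluoromethyl member, 2.19 Å, is shorter than that bond at the transition state of the 4-methoxyphenyl member, 2.25 Å. We go over to the other end of the ring, to O3-C9. The calculation has an O3-C9 distance of 1.84 Å at the transition state of the 4-methoxyphenyl member and an O3-C9 distance of 1.81 Å at the transition state of the trifluoromethyl member.

How far have these two bonds come? By bond order is meant the Wiberg bond order in the IAO basis, at B3LYP-D3(BJ)/def2-SVP. The mean share of their change in bond order that the two forming and breaking bonds have made at the transition state of the 4-methoxyphenyl member, 39%, and that at the transition state of the trifluoromethyl member, 40%, are about the same. The transition state is early in both members. How evenly do the two bonds change? The synchronicity at the transition state of the 4-methoxyphenyl member, 0.76, is smaller than that at the transition state of the trifluoromethyl member, 0.86. And where does each step end? The reaction energy in electronic energy between the separate, relaxed molecules of the two sides at ωB97M-V/def2-TZVP//B3LYP-D3(BJ)/def2-SVP in the gas phase for the 4-methoxyphenyl member, -20.7 kcal/mol, is lower than that for the trifluoromethyl member, -19.3 kcal/mol.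

Does the C6-C8 distance at the transition state go along with the barrier here?

In this pair the lower barrier in electronic energy above the reactant at its lowest located minimum at ωB97M-V/def2-TZVP//B3LYP-D3(BJ)/def2-SVP in the gas phase goes with the longer C6-C8 distance at the transition state.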